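Which bonds have to be made and broken in `N#CC[N:1]=[N+:3]=[N-:6].C/[CH:8]=[CH:4]\CO>>C[C@@H:8]1[N:6]=[N:3][N:1](CC#N)[C@@H:4]1CO`? N1-C4 forms and N6-C8 forms. N1-N3 drops to a single bond, and C4-C8 drops to a single bond. N3-N6 is drawn as a double bond on both sides of the arrow. Every atom of the two reactants reappears in the product.

What do the two reactants bring to these bonds? One reactant is an azide, a chain of three nitrogens in the sequence N1, N3, N6. N1 is bonded to a methylene carbon, and that carbon carries the cyano group. As drawn, N3 bears a formal positive charge and N6 a formal negative charge. The other reactant is an alkene with a double bond between C4 and C8. C4 bears the hydroxymethyl group, C8 bears the methyl group, and each of the two carbons keeps one hydrogen.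

Which end of the chain meets which carbon? The substituted end, N1, bonds to C4, the carbon with the hydroxymethyl group. The terminal end, N6, bonds to C8, the carbon with the methyl group. Both new bonds belong to the same step, and the reacting atoms at the transition state form a ring of five atoms.

What does the product look like? It holds a five-membered ring of N1, N3, N6, C8 and C4. N1 now has three single bonds, to N3, to C4 and to the methylene carbon that carries the cyano group. The drawn product bears no formal charge on any nitrogen. C4 and C8 are both stereocentres, and the cyano and hydroxyl groups keep all their bonds.

How high is the barrier of this step?

Each number in a solvent rests on single points at the gas-phase geometries, in electronic energy at B3LYP-D3(BJ)/def2-SVP, and is set against the gas phase; the barrier is counted from the complex of the two partners; up to 0.5 kcal/mol counts as about the same. The calculation gives a barrier of 20.2 kcal/mol in the gas phase. In acetonitrile the conductor-like model lowers the barrier by 2.1 kcal/mol and SMD lowers it by 3.0 kcal/mol. In toluene the conductor-like model lowers the barrier by 1.0 kcal/mol and SMD lowers it by 2.1 kcal/mol. Of the two solvents in the conductor-like model, acetonitrile gives the lower barrier, by 1.1 kcal/mol.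

Charges are IAO charges. The labelled atoms are N1, N3 and N6 of the azide chain and C4 and C8 of the alkene, and at them N1-C4 forms, N6-C8 forms, N1-N3 drops to a single bond and C4-C8 drops to a single bond. At the transition state the labelled atoms bear 0.29 e less charge, signs aside, than at the reactant end of the path. Of every 100 steps computed alike whose labelled atoms bear over 0.10 e less charge, signs aside, at the transition state, acetonitrile in the conductor-like model lowers the barrier in 31, leaves it about the same in 37 and raises it in 32: this step is one of the 31 with the lower barrier; in SMD acetonitrile lowers this step's barrier.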